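`N#C[C:2]([CH:9]=[CH2:3])=[CH2:4].C1CC1[CH:6]=[O:8]`

Notes to self on what "the barrier" means for this cycloaddition. Bonds: C4-C6 forms and C3-O8 forms. Inside the diene, C4-C2 drops to a single bond and C9-C3 drops to a single bond, while C2-C9 rises to a double bond. In the aldehyde, C6-O8 drops to a single bond. The whole step is `N#C[C:2]([CH:9]=[CH2:3])=[CH2:4].C1CC1[CH:6]=[O:8]>>N#C[C:2]1=[CH:9][CH2:3][O:8][C@H:6](C2CC2)[CH2:4]1`. The diene `[CH2:3]=[CH:9][C:2](=[CH2:4])C#N` carries a cyano group on C2, and the aldehyde `[O:8]=[CH:6]C1CC1` carries a cyclopropyl ring on C6. The product `N#CC1=CCO[C@H](C2CC2)C1` holds a six-membered ring with one oxygen in it. At the transition state the reacting atoms form a ring of six atoms, and the shape is endo.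

Open questions: how high is this saddle point, and which number do I quote when somebody asks for the barrier? How does the number move with each kind of energy?

Convention before anything else: barriers are counted from the separated molecules; unless something else is named they are given in electronic energy, in the gas phase, at ωB97M-V/def2-TZVP//B3LYP-D3(BJ)/def2-SVP.

Starting point: the calculation gives a barrier in electronic energy above the separated molecules at ωB97M-V/def2-TZVP//B3LYP-D3(BJ)/def2-SVP in the gas phase that comes to 28.3 kcal/mol.

Now the ladder of corrections, rung by rung. With vibrations in, going from electronic energy to electronic energy with zero-point energy at B3LYP-D3(BJ)/def2-SVP in the gas phase raises the barrier, counted from the separated molecules, by 1.7 kcal/mol. For the thermal step, going from electronic energy to enthalpy at B3LYP-D3(BJ)/def2-SVP in the gas phase moves the barrier, counted from the separated molecules, by 0.8 kcal/mol, which counts as about the same. The computed value to quote there is a barrier in enthalpy above the separated molecules at ωB97M-V/def2-TZVP//B3LYP-D3(BJ)/def2-SVP in the gas phase that comes to 29.1 kcal/mol.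

What happens on the free-energy rung? Here going from electronic energy to free energy (harmonic, 1 atm) at B3LYP-D3(BJ)/def2-SVP in the gas phase raises the barrier, counted from the separated molecules, by 14.9 kcal/mol. The saddle point then has a barrier in free energy (harmonic, 1 atm) above the separated molecules at ωB97M-V/def2-TZVP//B3LYP-D3(BJ)/def2-SVP in the gas phase that comes to 43.2 kcal/mol.

Next, the soft vibrations. In the treatment after Grimme, each vibration's entropy is placed between that of a harmonic oscillator and that of a free rotor, the softer the vibration the closer to the rotor, while zero-point energy and enthalpy stay harmonic. With that treatment switched on, the result is a barrier in free energy (low modes after Grimme, 1 atm) above the separated molecules at ωB97M-V/def2-TZVP//B3LYP-D3(BJ)/def2-SVP in the gas phase that comes to 43.8 kcal/mol.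

Then the standard state. Keeping all modes harmonic and changing the standard state alone leads to a barrier in free energy (harmonic, 1 M) above the separated molecules at ωB97M-V/def2-TZVP//B3LYP-D3(BJ)/def2-SVP in the gas phase that comes to 41.3 kcal/mol. With both changes in place, this same saddle point shows a barrier in free energy (low modes after Grimme, 1 M) above the separated molecules at ωB97M-V/def2-TZVP//B3LYP-D3(BJ)/def2-SVP in the gas phase that comes to 41.9 kcal/mol.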